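What happens when this ketene meets the ketone, and how high is the barrier of that step?

Start with the reaction as drawn: `C[C:7](=[O:9])[C:10](C(F)(F)F)=[C:4]=[O:8].C[C:6](C(F)(F)F)=[O:2]>>C[C:7]1=[C:10](C(F)(F)F)[C:4](=[O:8])[O:2][C@:6](C)(C(F)(F)F)[O:9]1`. In the ketene, C10 bears a trifluoromethyl group and is bonded to two further carbons: C7 of the acetyl group and C4 of the ketene unit. C7 carries a methyl group and a double bond to O9, while C4 has one double bond to C10 and another to O8. In the ketone, C6 carries a methyl group, a trifluoromethyl group and a double bond to O2.

Now walk round the ring of the product: O9, C7, C10, C4, O2, C6, and back to O9. That makes a six-membered ring, and every one of its six atoms has a bond that changes. Two bonds are new: O9-C6 closes one side of the ring and C4-O2 closes the other. Both form in the same step. The old double bonds have to give way as well. C6-O2 drops to a single bond, and so does C10-C4. O9-C7 also drops to a single bond, and C7-C10 rises to a double bond. As drawn, the acetyl carbon C7 trades its double bond to O9 for a double bond to C10. That leaves the height of the barrier.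

No structure was relaxed in a solvent: each number there rests on single points at the gas-phase geometries and is set against the gas phase; energies are electronic, at B3LYP-D3(BJ)/def2-SVP, the barrier counted from the complex of the two partners; 0.5 kcal/mol or less counts as about the same. The calculation finds a barrier of 7.0 kcal/mol in the gas phase. With the conductor-like model, acetonitrile raises the barrier by 1.3 kcal/mol; toluene raises it by 0.7 kcal/mol. With SMD, acetonitrile raises the barrier by 0.8 kcal/mol; toluene raises it by 0.3 kcal/mol: the second counts as about the same as in the gas phase. For each solvent the two continuum models, the conductor-like one and SMD, give barriers within 0.5 kcal/mol of each other. C6 stands between O2 and O9 in the product as drawn. Charges are IAO charges. The labelled atoms are the acetyl carbon C7 and its oxygen O9, C10, the ketene carbon C4 and its oxygen O8, and the ketone's C6 and O2: at them O9-C6 and C4-O2 form, C7-C10 rises to a double bond, and O9-C7, C10-C4 and C6-O2 drop to a single bond. Signs aside, the labelled atoms bear about as much charge at the transition state as at the reactant end of the path. Of every 100 steps computed alike whose labelled atoms bear about as much charge, signs aside, at the transition state, acetonitrile in the conductor-like model lowers the barrier in 47, leaves it about the same in 35 and raises it in 18: this step is one of the 18 with the higher barrier; in SMD acetonitrile raises this step's barrier.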